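Bonds first: which ones have to be made and broken in `C[C:2](=O)[O:1]/[C:7](C)=[N:6]/c1ccc(C#N)cc1>>C[C:2](=O)[N:6](c1ccc(C#N)cc1)[C:7](C)=[O:1]`? The step drawn here, read from left to right, is a Mumm rearrangement. You have to make N6-C2, and you have to break O1-C2. What is the molecule on the left? It is one neutral molecule with two carbon atoms that concern you, C2 and C7, bridged by O1. C2 is the carbonyl carbon of an acetyl group, and that acetyl group is bonded to the rest of the molecule through O1. What sits at C7? A methyl group, and C7 also stands in a double bond to N6. What sits at N6? A benzene ring, which carries a cyano group para to N6. What is the molecule on the right? It is an imide: N6 stands between two acetyl groups, whose carbonyl carbons are C2 and C7, and the benzene ring is its third substituent. What happens between C7 and its two heteroatoms? C7-N6 drops to a single bond. C7-O1 rises to a double bond, so O1 is the carbonyl oxygen of the acetyl group at C7 on the right. And how many molecules do you count on each side? You count one on the left and one on the right.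

The level is B3LYP-D3(BJ)/def2-SVP in the gas phase, for geometries and harmonic frequencies too; a reaction energy here is the product side's energy less the reactant side's, taken between the reactant and the product, each at its lowest located minimum; the class is one in which one molecule becomes another. In electronic energy the reaction energy is -12.4 kcal/mol, with zero-point energy -11.9 kcal/mol: this step's correction comes to +0.5 kcal/mol. Zero-point energy is what vibrations hold even at absolute zero; no molecule is gained or lost here, so the correction reflects stiffer or softer vibrations, not more or fewer of them. Over 14,077 computed steps of every class in which one molecule becomes another (up to 26 non-hydrogen atoms), the middle one of the corrections is 0.0 kcal/mol; four in five stay between -0.9 kcal/mol and +1.8 kcal/mol; a step of an unknown class can go by its electronic reaction energy alone, give or take 1.8 kcal/mol. In this class by itself 147 steps are counted: a median correction of +0.9 kcal/mol, with four in five from +0.4 kcal/mol to +1.1 kcal/mol; this step's own correction lies inside that range. The class's rule gives a further step's reaction energy with zero-point energy as its electronic reaction energy plus 0.9 kcal/mol, give or take 0.5 kcal/mol (how far that range reaches from its median); neither margin says how accurate a reaction energy is at this level: each measures the spread of the correction. This step by the coarser rule: -12.4 kcal/mol unchanged, against -11.9 kcal/mol from the calculation, a gap of 0.5 kcal/mol, inside that rule's margin of 1.8 kcal/mol. Worked with the class's median, -12.4 kcal/mol plus 0.9 kcal/mol comes to -11.5 kcal/mol, 0.4 kcal/mol from the computed -11.9 kcal/mol, inside the class's margin of 0.5 kcal/mol; here the class's rule comes nearer.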